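Look at the two drawings with me. Here is `COC(=O)C[N+:6](=[CH2:8])[O-:4].FC(F)(F)C[C:5]#[CH:7]>>COC(=O)C[N:6]1[CH2:8][CH:7]=[C:5](CC(F)(F)F)[O:4]1`, and here is `C1CC1[N+:6](=[CH2:8])[O-:4].FC(F)(F)C[C:5]#[CH:7]>>FC(F)(F)C[C:5]1=[CH:7][CH2:8][N:6](C2CC2)[O:4]1`. What sits on the reacting atoms? Start with the partner they share: the alkyne has a bare hydrogen on C7, and C5 carries the trifluoroethyl chain. In the other molecule C8 is a methylene end bonded to N6, and O4 is bonded to N6 as well. Two bonds form, C8-C7 and O4-C5, and they close a ring of five atoms. C8-N6 drops to a single bond, and C5-C7 drops from a triple to a double bond. Where is the one change? It sits on N6: one member has a (methoxycarbonyl)methyl group there, with its ester one carbon away from N6, and the other has a cyclopropyl ring bonded directly to N6. N6 forms no new bond itself, but it stands next to C8 and O4, and each of those two atoms does.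

What would you expect from the structures alone? The forecaster reasoned that the trifluoromethyl group would pull density out of the alkyne, and that the filled orbital of the nitrone would pair with the empty orbital of the alkyne. It reasoned that a group on nitrogen raising that filled orbital should lower the barrier. The forecaster judged that the ester would drain density from the nitrone and make it a poorer donor. The cyclopropyl group was expected to act as a mild donor through its bent bonds and to enrich the nitrone. The forecaster concluded that the cyclopropyl member would have the lower barrier, by a real margin.

Energies are given in electronic energy at ωB97M-V/def2-TZVP//B3LYP-D3(BJ)/def2-SVP in the gas phase and a barrier is counted from the separated molecules, unless something else is named. Take the ordering of the two members. The blind forecast that the cyclopropyl member would have the lower barrier does not hold: the barrier in electronic energy above the separated molecules at ωB97M-V/def2-TZVP//B3LYP-D3(BJ)/def2-SVP in the gas phase for the cyclopropyl member, 11.4 kcal/mol, is higher than that for the (methoxycarbonyl)methyl member, 7.5 kcal/mol. The blind forecast of 1.5 kcal/mol for the gap by which the cyclopropyl member would lie below the other, both barriers taken in electronic energy above the separated molecules at ωB97M-V/def2-TZVP//B3LYP-D3(BJ)/def2-SVP in the gas phase, came out 5.4 kcal/mol too large. What has the change on N6 done to the barrier? The barrier in electronic energy above the separated molecules at ωB97M-V/def2-TZVP//B3LYP-D3(BJ)/def2-SVP in the gas phase of the (methoxycarbonyl)methyl member lies 3.9 kcal/mol below that of the cyclopropyl member.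

Now to the two transition states, one bond at a time. The group on N6 stands next to C8. The next bond to ask about is C8-C7, the new carbon-carbon bond. C8-C7 at the transition state of the cyclopropyl member, 2.14 Å, is shorter than that bond at the transition state of the (methoxycarbonyl)methyl member, 2.19 Å. And O4-C5, the new carbon-oxygen bond? The optimised structures show 2.19 Å for C8-C7 and 2.17 Å for O4-C5 at the transition state of the (methoxycarbonyl)methyl member, and 2.14 Å for C8-C7 and 2.17 Å for O4-C5 at the transition state of the cyclopropyl member.

The bond orders are of Wiberg's kind, in the IAO basis, at B3LYP-D3(BJ)/def2-SVP. How far along the path do the two saddle points stand? The transition state is early in both members. And how do the forming bonds compare between the members? The two members are about the same in the O4-C5 distance, the mean share of their change in bond order that the two forming bonds have made and the synchronicity, all at the transition state.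

Where does the step end? The reaction energy in electronic energy between the separate, relaxed molecules of the two sides at ωB97M-V/def2-TZVP//B3LYP-D3(BJ)/def2-SVP in the gas phase for the cyclopropyl member, -53.4 kcal/mol, is higher than that for the (methoxycarbonyl)methyl member, -56.2 kcal/mol. One last pair of barriers: the barrier in electronic energy above the separated molecules at B3LYP-D3(BJ)/def2-SVP in the gas phase for the (methoxycarbonyl)methyl member, 1.4 kcal/mol, is lower than that for the cyclopropyl member, 6.7 kcal/mol.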